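`C1CC1[N+:3](=[CH2:4])[O-:2].c1ccc(C[C:8]#[CH:7])nc1`

At the saddle point the reacting atoms form a ring of five: O2, N3, C4, C7 and C8. They belong to this reaction: `C1CC1[N+:3](=[CH2:4])[O-:2].c1ccc(C[C:8]#[CH:7])nc1>>c1ccc(C[C:8]2=[CH:7][CH2:4][N:3](C3CC3)[O:2]2)nc1`.

On the left, N3 carries the cyclopropyl ring, is bonded to O2 and is joined by a double bond to the methylene carbon C4. In the partner, C7 and C8 are the two ends of a triple bond: C7 bears a hydrogen, and C8 bears the methylene group linked to the pyridine ring. On the right, C4-C7 and O2-C8 are new bonds, and C4-N3 drops to a single bond. C7-C8, drawn triple on the left, is drawn double on the right.

The step drawn here, read from left to right, is a 1,3-dipolar cycloaddition of a nitrone to an alkyne.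

Where do the structures come from? The saddle point and the minima on both sides were optimised at B3LYP-D3(BJ)/def2-SVP, and every other level named here is a single point on those structures. Three questions are open. How high is the barrier at the level of the geometry, what do the other levels give for this saddle point, and how far does each stand from the level of the geometry?

For what follows, the level is B3LYP-D3(BJ)/def2-SVP in the gas phase, the energies are given in electronic energy and a barrier is counted from the separated molecules, unless something else is named.

How high is the barrier at the level of the geometry? The calculation finds a barrier of 7.5 kcal/mol in electronic energy above the separated molecules at B3LYP-D3(BJ)/def2-SVP in the gas phase.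

What comes out for the same functional and basis set with the dispersion term left off? That single point has a barrier of 14.6 kcal/mol in electronic energy above the separated molecules at B3LYP/def2-SVP//B3LYP-D3(BJ)/def2-SVP in the gas phase.

And with the dispersion term kept and the basis set changed? Here the step has a barrier of 6.8 kcal/mol in electronic energy above the separated molecules at B3LYP-D3(BJ)/6-31G(d)//B3LYP-D3(BJ)/def2-SVP in the gas phase.

What does a different functional with a different basis set give? This saddle point then has a barrier of 13.4 kcal/mol in electronic energy above the separated molecules at ωB97X-D/6-311+G(d,p)//B3LYP-D3(BJ)/def2-SVP in the gas phase.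

How far apart do the two sides of the reaction lie in energy? At the level of the geometry, the step has a -51.4 kcal/mol reaction energy in electronic energy between the separate, relaxed molecules of the two sides at B3LYP-D3(BJ)/def2-SVP in the gas phase. The single points, in the same order, begin with a -45.8 kcal/mol reaction energy in electronic energy between the separate, relaxed molecules of the two sides at B3LYP/def2-SVP//B3LYP-D3(BJ)/def2-SVP in the gas phase. Next comes a -53.5 kcal/mol reaction energy in electronic energy between the separate, relaxed molecules of the two sides at B3LYP-D3(BJ)/6-31G(d)//B3LYP-D3(BJ)/def2-SVP in the gas phase. The last of them is a -50.7 kcal/mol reaction energy in electronic energy between the separate, relaxed molecules of the two sides at ωB97X-D/6-311+G(d,p)//B3LYP-D3(BJ)/def2-SVP in the gas phase.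

Now the barriers again, each set against the level of the geometry. What is the dispersion term worth at this saddle point? At B3LYP-D3(BJ)/def2-SVP, in electronic energy, the D3(BJ) dispersion term lowers the barrier, counted from the separated molecules, by 7.1 kcal/mol.

What does the change of basis set do to the barrier? From B3LYP-D3(BJ)/def2-SVP to B3LYP-D3(BJ)/6-31G(d)//B3LYP-D3(BJ)/def2-SVP the barrier, counted from the separated molecules, moves by 0.7 kcal/mol: the two values count as about the same; both barriers are in electronic energy in the gas phase.

And the remaining level? From B3LYP-D3(BJ)/def2-SVP to ωB97X-D/6-311+G(d,p)//B3LYP-D3(BJ)/def2-SVP the barrier, counted from the separated molecules, rises by 5.9 kcal/mol; both barriers are in electronic energy in the gas phase.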